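I start with the drawn molecule, `COC(=O)[CH2:6][C:7](C)([CH3:8])[N+:9](C)(C)[O-:3]`. N9 carries a formal plus charge, two methyl groups and the oxygen O3. O3 carries a formal minus charge. N9 is bonded to C7. C7 also holds two methyl groups and the methylene carbon C6. C6 bears the ester group. C8 is one of the two methyl carbons. So C7 has neighbouring carbons with hydrogens of two kinds, and I have a fork.

One road takes a methyl hydrogen: `COC(=O)C[C:7](C)([CH3:8])[N+:9](C)(C)[O-:3]>>COC(=O)C[C:7](C)=[CH2:8].C[N:9](C)[OH:3]`. H8-O3 forms, H8-C8 breaks, C7-N9 breaks, and C8-C7 rises to a double bond. That gives the alkene `C=C(C)CC(=O)OC`, with a methylene carbon between the double bond and the ester group.

The other road takes a methylene hydrogen: `COC(=O)[CH2:6][C:7](C)(C)[N+:9](C)(C)[O-:3]>>COC(=O)[CH:6]=[C:7](C)C.C[N:9](C)[OH:3]`. H6-O3 forms, H6-C6 breaks, C7-N9 breaks, and C6-C7 rises to a double bond. That gives the alkene `COC(=O)C=C(C)C`, with the double bond right beside the ester group.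

Both roads give the same second product, `C[N:9](C)[OH:3]`. In both, O3 takes the hydrogen and C7-N9 breaks. They differ in the carbon that gives up its hydrogen.

What should the ester group do here? The forecaster reasoned that the carbon losing its hydrogen would take on partial negative character. It expected that the ester group next to C6 would stabilise that character at the transition state. It expected some cost from the ester group standing close to the amine oxide, and it judged that the stabilisation would outweigh that cost. The forecaster expected that the methylene hydrogen path would have the lower barrier. It also guessed a size for the gap between the two barriers.

Energies are given in electronic energy at ωB97M-V/def2-TZVP//B3LYP-D3(BJ)/def2-SVP in the gas phase and a barrier is counted from the reactant at its lowest located minimum, unless something else is named. The order of the two barriers: the blind forecast that the methylene hydrogen path would have the lower barrier holds: the barrier in electronic energy above the reactant at its lowest located minimum at ωB97M-V/def2-TZVP//B3LYP-D3(BJ)/def2-SVP in the gas phase on the methylene hydrogen path, 14.8 kcal/mol, is lower than that on the methyl hydrogen path, 28.2 kcal/mol. The blind forecast of 3.0 kcal/mol for the gap by which the methylene hydrogen path would lie below the other, both barriers taken in electronic energy above the reactant at its lowest located minimum at ωB97M-V/def2-TZVP//B3LYP-D3(BJ)/def2-SVP in the gas phase, came out 10.4 kcal/mol too small.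

I commit to that and go on. The methylene hydrogen path is favoured over the methyl hydrogen path, of the paths computed. As for the gap, the barrier in electronic energy above the reactant at its lowest located minimum at ωB97M-V/def2-TZVP//B3LYP-D3(BJ)/def2-SVP in the gas phase of the methyl hydrogen path lies 13.4 kcal/mol above that of the methylene hydrogen path. Beside these stands a second pair of barriers. The barrier in electronic energy above the reactant at its lowest located minimum at B3LYP-D3(BJ)/def2-SVP in the gas phase on the methylene hydrogen path, 10.1 kcal/mol, is lower than that on the methyl hydrogen path, 18.7 kcal/mol. Then I look at the two sides of each reaction as separate molecules. The reaction energy in electronic energy between the separate, relaxed molecules of the two sides at ωB97M-V/def2-TZVP//B3LYP-D3(BJ)/def2-SVP in the gas phase on the methyl hydrogen path, 6.3 kcal/mol, is higher than that on the methylene hydrogen path, 2.5 kcal/mol.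

Now the saddle points, one at a time. The bond orders are of Wiberg's kind, in the IAO basis, at B3LYP-D3(BJ)/def2-SVP. I take the methyl hydrogen path. Its optimised structure has lengths of 1.33 Å for H8-O3 and 1.28 Å for H8-C8 and 2.23 Å for C7-N9 at the transition state of the methyl hydrogen path. On average the three forming and breaking bonds stand at 49% of their change in bond order. At the transition state of the methyl hydrogen path, H8-C8 and H8-O3 are about equally far along. That path has a synchronicity of 0.89 at the transition state of the methyl hydrogen path.

I turn to the methylene hydrogen path. At this saddle point the ester carbonyl group is s-cis to the forming C6-C7 double bond. Its optimised structure has lengths of 1.22 Å for H6-O3 and 1.40 Å for H6-C6 and 1.81 Å for C7-N9 at the transition state of the methylene hydrogen path. On average the three forming and breaking bonds stand at 42% of their change in bond order. H6-C6 and H6-O3 are about equally far along at the transition state of the methylene hydrogen path. The C7-N9 bond comes up now. At the transition state of the methylene hydrogen path, H6-O3 is further along than C7-N9. At the transition state of the methylene hydrogen path, H6-C6 is further along than C7-N9. This path has a synchronicity of 0.79 at the transition state of the methylene hydrogen path.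

Now I set the two saddle points side by side. The transition state is central in both paths. Next I compare the shares of bond change. The mean share of their change in bond order that the three forming and breaking bonds have made at the transition state of the methyl hydrogen path, 49%, is larger than that at the transition state of the methylene hydrogen path, 42%. One number per path remains from the timing of the bonds. The synchronicity at the transition state of the methylene hydrogen path, 0.79, is smaller than that at the transition state of the methyl hydrogen path, 0.89. Finally I look at the bond that both paths break. C7-N9 at the transition state of the methylene hydrogen path, 1.81 Å, is shorter than that bond at the transition state of the methyl hydrogen path, 2.23 Å. Does the barrier go along with the C7-N9 distance at the transition state? In this pair the lower barrier in electronic energy above the reactant at its lowest located minimum at ωB97M-V/def2-TZVP//B3LYP-D3(BJ)/def2-SVP in the gas phase goes with the shorter C7-N9 distance at the transition state.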